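Student: What does "the barrier" mean for this step, and how high is it?

Tutor: Start with the drawing: `C[C:9](=[O:4])/[CH:7]=[CH:2]\[O:6][C:1](=O)C1CCCC1>>C/[C:9]([O:4][C:1](=O)C1CCCC1)=[CH:7]/[CH:2]=[O:6]`. On the left, C9 carries a methyl group and the ketone oxygen O4, and it is joined to C7. C7 is double-bonded to C2, and C2 carries O6. O6 is tied to C1, the carbonyl carbon of an ester whose other substituent is a cyclopentane ring.

Across the arrow, O4-C1 forms and O6-C1 breaks. C9-C7 rises to a double bond and C2-O6 rises to a double bond. O4-C9 drops to a single bond and C7-C2 drops to a single bond.

The step drawn here, read from left to right, is a 1,5-shift of an acyl group between the two oxygens of an enol ester of a 1,3-dicarbonyl compound.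

The forecaster pictured C1 bridged by both oxygens at once. It reasoned that C1 would become roughly tetrahedral on the way. It expected the cis arrangement of the chain to keep the cost of reaching that bridge down. It also expected pyramidalizing the ester carbonyl carbon and partly breaking a carbon-oxygen single bond to be costly all the same.

The forecaster reasoned that the product would trade a ketone carbonyl for an aldehyde carbonyl and would gain a trisubstituted alkene in place of a disubstituted one. It thought the carbonyl loss would slightly outweigh the alkene gain. It expected the product to lie slightly uphill of the reactant.

Now to your question. One saddle point can be quoted as several different numbers, all correct, and a convention has to come with each. Barriers are counted from the reactant at its lowest located minimum; unless something else is named they are given in electronic energy, in the gas phase, at ωB97M-V/def2-TZVP//B3LYP-D3(BJ)/def2-SVP.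

The calculation finds a barrier of 16.7 kcal/mol in electronic energy above the reactant at its lowest located minimum at ωB97M-V/def2-TZVP//B3LYP-D3(BJ)/def2-SVP in the gas phase. On the height of the climb, the blind forecast of 27.0 kcal/mol for the barrier in electronic energy above the reactant at its lowest located minimum at ωB97M-V/def2-TZVP//B3LYP-D3(BJ)/def2-SVP in the gas phase lies 10.3 kcal/mol over the calculated value.

With the saddle point and the minima on both sides kept as optimised at B3LYP-D3(BJ)/def2-SVP, the barrier in electronic energy above the reactant at its lowest located minimum in the gas phase comes to 14.8 kcal/mol at B3LYP-D3(BJ)/def2-SVP, 15.6 kcal/mol at PBE0-D3(BJ)/def2-TZVP, 17.7 kcal/mol at ωB97X-D/6-311+G(d,p), 17.9 kcal/mol at ωB97X-D/def2-SVP and 16.7 kcal/mol at ωB97M-V/def2-TZVP.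

Now let the geometry's own level serve as the reference. In one comparison, going from B3LYP-D3(BJ)/def2-SVP to PBE0-D3(BJ)/def2-TZVP//B3LYP-D3(BJ)/def2-SVP, in electronic energy in the gas phase, moves the barrier, counted from the reactant at its lowest located minimum, by 0.8 kcal/mol, which counts as about the same. In another, going from B3LYP-D3(BJ)/def2-SVP to ωB97X-D/6-311+G(d,p)//B3LYP-D3(BJ)/def2-SVP, in electronic energy in the gas phase, raises the barrier, counted from the reactant at its lowest located minimum, by 2.9 kcal/mol. In a third, going from B3LYP-D3(BJ)/def2-SVP to ωB97X-D/def2-SVP//B3LYP-D3(BJ)/def2-SVP, in electronic energy in the gas phase, raises the barrier, counted from the reactant at its lowest located minimum, by 3.1 kcal/mol.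

The medium comes last, in four continuum variants. For the polar pair, going from the gas phase to a conductor-like polarizable continuum model of acetonitrile at B3LYP-D3(BJ)/def2-SVP, in electronic energy, moves the barrier, counted from the reactant at its lowest located minimum, by 0.9 kcal/mol, which counts as about the same, and going from the gas phase to the SMD (solvation model based on density) continuum model of acetonitrile at B3LYP-D3(BJ)/def2-SVP, in electronic energy, moves the barrier, counted from the reactant at its lowest located minimum, by 0.2 kcal/mol, which counts as about the same. For the remaining pair, going from the gas phase to a conductor-like polarizable continuum model of toluene at B3LYP-D3(BJ)/def2-SVP, in electronic energy, moves the barrier, counted from the reactant at its lowest located minimum, by 0.5 kcal/mol, which counts as about the same, and going from the gas phase to the SMD (solvation model based on density) continuum model of toluene at B3LYP-D3(BJ)/def2-SVP, in electronic energy, moves the barrier, counted from the reactant at its lowest located minimum, by 0.0 kcal/mol, which counts as about the same.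

That leaves the question of where the step leads. The path ends with a reaction energy in electronic energy between the minima at the two ends of the path at ωB97M-V/def2-TZVP//B3LYP-D3(BJ)/def2-SVP in the gas phase that comes to 0.3 kcal/mol. The step shows a reaction energy in electronic energy between the minima at the two ends of the path at B3LYP-D3(BJ)/def2-SVP in the gas phase that comes to -0.5 kcal/mol. It also has a reaction energy in electronic energy between the separate, relaxed molecules of the two sides at ωB97M-V/def2-TZVP//B3LYP-D3(BJ)/def2-SVP in the gas phase that comes to 3.1 kcal/mol. The blind forecast of 1.5 kcal/mol for the reaction energy in electronic energy between the separate, relaxed molecules of the two sides at ωB97M-V/def2-TZVP//B3LYP-D3(BJ)/def2-SVP in the gas phase lies 1.6 kcal/mol under the calculated value and counts as a hit.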